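We start with the reaction as drawn: `C#CC[CH2:1][NH:2][CH:6]=O>>[H]/[N:2]=[CH:1]\CC#C.O=[CH2:6]`. Which bond has come furthest at the transition state: the one between the formyl carbon and the nitrogen, or the one between the methylene carbon beside nitrogen and its hydrogen? A formamide with a butynyl chain on nitrogen gives an imine and formaldehyde. C6-H1 forms, while C1-H1 and C6-N2 break. For the imine and the formaldehyde, the product end of the path is one complex in which the product molecules lie side by side.

Reactant end of the path, transition state, product end: in that order, the Wiberg orders (IAO basis, at B3LYP-D3(BJ)/def2-SVP) of the bonds that change: C6-H1 0.01, 0.57, 0.91; C1-H1 0.95, 0.25, 0.00; C6-N2 1.24, 0.68, 0.07; N2-C1 0.99, 1.34, 1.99. With the formyl group and the methylene group both on the nitrogen, the calculation finds that of the bonds that form or break, C1-H1, which breaks, has come furthest at the transition state, 74% of its change in bond order, and C6-N2, which breaks, least, 48%. The reacting atoms close a ring of four atoms at the transition state.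

Atom by atom, the IAO charge, at B3LYP-D3(BJ)/def2-SVP, in e at the reactant end of the path, the transition state, the product end: H1 0.13, 0.00, 0.09; C1 -0.13, 0.08, 0.06; N2 -0.33, -0.40, -0.40; C6 0.30, 0.22, 0.16. H1 is the hydrogen that the methylene group beside nitrogen holds on the left and that formaldehyde holds on the right, and on the way to the transition state H1 has become more negative by 0.13 e: the largest such shift among the named atoms. C1 is the carbon H1 starts on, the methylene carbon between the nitrogen and the propargyl chain, which is the imine carbon on the right; among the named atoms C1 has become more positive by 0.21 e on the way to the transition state, more than any other. By the transition state the larger part of the shift in charge on the named atoms has taken place. Reactant end of the path, transition state, product end: in that order, the sum of the Wiberg orders of the changing bonds that end at one atom: H1 (C6-H1 and C1-H1): 0.96, 0.82, 0.91, the transition state's neither the lowest nor the highest of the three by as much as 0.10; C1 (C1-H1 and N2-C1): 1.94, 1.59, 1.99, the transition state's the lowest of the three.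

For this hydrogen transfer from methylene carbon to formyl carbon the computed path has a barrier in electronic energy above the minimum at the reactant end of the path at ωB97M-V/def2-TZVP//B3LYP-D3(BJ)/def2-SVP in the gas phase that comes to 89.9 kcal/mol.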